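The question: how high are the barriers of the four cycloadditions open to `COC1=CCC=C1` and `O=CC(F)F`, and what goes with them?

In the diene `CO[C:6]1=[CH:9]C[CH:3]=[CH:8]1` the methoxy group sits on C6, an inner carbon of the diene, and C6 is bonded directly to the terminus C9. The other terminus, C3, bears one hydrogen and is bonded to C8, and a single methylene carbon links C3 to C9 within the five-membered ring. In the aldehyde `FC(F)[CH:4]=[O:5]` the difluoromethyl group sits on C4, the carbon that is double-bonded to O5.

Two bonds form in each path, and the two molecules can meet in two ways. The meta paths join C9 to C4 and C3 to O5, as in `CO[C:6]1=[CH:9]C[CH:3]=[CH:8]1.FC(F)[CH:4]=[O:5]>>CO[C:6]1=[CH:8][C@@H:3]2C[C@H:9]1[C@H:4](C(F)F)[O:5]2`. The para paths join C3 to C4 and C9 to O5, as in `CO[C:6]1=[CH:9]C[CH:3]=[CH:8]1.FC(F)[CH:4]=[O:5]>>CO[C:6]1=[CH:8][C@H:3]2C[C@@H:9]1[O:5][C@H:4]2C(F)F`. Each way comes in an endo and an exo form with the same bonds, which gives four named paths. The endo meta product is `CO[C:6]1=[CH:8][C@@H:3]2C[C@H:9]1[C@H:4](C(F)F)[O:5]2`, the exo meta product `CO[C:6]1=[CH:8][C@@H:3]2C[C@H:9]1[C@@H:4](C(F)F)[O:5]2`, the endo para product `CO[C:6]1=[CH:8][C@H:3]2C[C@@H:9]1[O:5][C@H:4]2C(F)F` and the exo para product `CO[C:6]1=[CH:8][C@@H:3]2C[C@H:9]1[O:5][C@H:4]2C(F)F`. In each path C4-O5 drops to a single bond, C9-C6 and C8-C3 drop to single bonds, and C6-C8 rises to a double bond. In a meta product C9, the neighbour of the methoxy-bearing C6, carries C4 and the difluoromethyl group; in a para product C9 carries O5.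

From the structures one would expect the methoxy group on C6 to push electron density onto C9. The forecaster reasoned that C9 would be the most nucleophilic carbon of the diene and that C4 would be the electrophilic end of the aldehyde. The forecaster expected that both para paths would lie above both meta paths. The forecaster argued that the difluoromethyl group would press on the ring carbons in an endo orientation. Each exo path should have a slightly lower barrier than its endo partner.

The level is ωB97M-V/def2-TZVP//B3LYP-D3(BJ)/def2-SVP in the gas phase, the energies are given in electronic energy and a barrier is counted from the separated molecules, unless something else is named. The blind forecast that the barriers would rise in the order the exo meta path, the endo meta path, the exo para path and the endo para path does not hold: in rising order of the barrier in electronic energy above the separated molecules at ωB97M-V/def2-TZVP//B3LYP-D3(BJ)/def2-SVP in the gas phase: the exo meta path, 9.0 kcal/mol, and the endo meta path, 9.4 kcal/mol, about the same; the endo para path, 15.5 kcal/mol; the exo para path, 17.6 kcal/mol.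

The barrier in electronic energy above the separated molecules at ωB97M-V/def2-TZVP//B3LYP-D3(BJ)/def2-SVP in the gas phase of the endo meta path and that of the exo meta path lie 0.4 kcal/mol apart, which counts as about the same. The exo meta path and the endo meta path lie too close to name a winner. For the exo meta and endo para paths, the barrier in electronic energy above the separated molecules at ωB97M-V/def2-TZVP//B3LYP-D3(BJ)/def2-SVP in the gas phase of the exo meta path lies 6.5 kcal/mol below that of the endo para path. The series spans a range of 8.6 kcal/mol between the lowest and the highest value of the barrier in electronic energy above the separated molecules at ωB97M-V/def2-TZVP//B3LYP-D3(BJ)/def2-SVP in the gas phase in the series.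

What do the four transition states look like? At each of them the reacting atoms form a ring of six atoms: C9, C6, C8, C3, O5 and C4. The bond orders are of Wiberg's kind, in the IAO basis and the charges are IAO charges, at B3LYP-D3(BJ)/def2-SVP. The transition state is central in all four paths.

The exo meta saddle point shows 1.83 Å for C9-C4 and 2.29 Å for C3-O5 at the transition state of the exo meta path, and at the transition state of the exo meta path, C3-O5 is less advanced than C9-C4. The optimised endo meta structure has 1.91 Å for C9-C4 and 2.21 Å for C3-O5 at the transition state of the endo meta path, and at the transition state of the endo meta path, C9-C4 is further along than C3-O5. The endo para path comes to 1.91 Å for C3-C4 and 2.15 Å for C9-O5 at the transition state of the endo para path, and at the transition state of the endo para path, C3-C4 is further along than C9-O5. The exo para path comes to 1.93 Å for C3-C4 and 2.16 Å for C9-O5 at the transition state of the exo para path, and at the transition state of the exo para path, C9-O5 is less advanced than C3-C4.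

Now the charges on the carbons of the new bonds, one path from each way of joining. The exo meta path has C9 with a charge of -0.19 e at the transition state of the exo meta path, C3 with a charge of 0.00 e and C4 with a charge of 0.13 e. The exo para path has C3 with a charge of -0.13 e at the transition state of the exo para path, C9 with a charge of -0.07 e and C4 with a charge of 0.11 e. For the oxygen all four paths can be set side by side: in rising order of the charge on O5 at the transition state: the exo meta path, -0.54 e; the endo meta path, -0.51 e; the endo para path, -0.48 e, and the exo para path, -0.48 e, about the same.

Does the charge on O5 go along with the barrier here?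

Among the four paths, in every pair that differs in both, the lower barrier in electronic energy above the separated molecules at ωB97M-V/def2-TZVP//B3LYP-D3(BJ)/def2-SVP in the gas phase goes with the more negative charge on O5 at the transition state; in one further pair the barrier differs though that charge does not.

Now the two sides of each reaction. Next comes a reaction energy of -20.7 kcal/mol in electronic energy between the separate, relaxed molecules of the two sides at ωB97M-V/def2-TZVP//B3LYP-D3(BJ)/def2-SVP in the gas phase on the endo meta path. Beside it stands a reaction energy of -20.0 kcal/mol in electronic energy between the separate, relaxed molecules of the two sides at ωB97M-V/def2-TZVP//B3LYP-D3(BJ)/def2-SVP in the gas phase on the exo meta path. The calculation then arrives at a reaction energy of -19.4 kcal/mol in electronic energy between the separate, relaxed molecules of the two sides at ωB97M-V/def2-TZVP//B3LYP-D3(BJ)/def2-SVP in the gas phase on the endo para path. The last of the four is a reaction energy of -18.9 kcal/mol in electronic energy between the separate, relaxed molecules of the two sides at ωB97M-V/def2-TZVP//B3LYP-D3(BJ)/def2-SVP in the gas phase on the exo para path.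

Does the reaction energy go along with the barrier here?

Among the four paths, in every pair that differs in both, the lower barrier in electronic energy above the separated molecules at ωB97M-V/def2-TZVP//B3LYP-D3(BJ)/def2-SVP in the gas phase goes with the lower reaction energy between the separate, relaxed molecules of the two sides; in two further pairs the barrier differs though the reaction energy does not.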